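What does this one step cost? I write it down before anything else: `C(=O)(N(C[CH:3]=[CH2:8])c1c(ccc[c:1]1)C(F)(F)F)[C@@H]1CCc2c(N1C(c1ccc(Cl)cc1)=O)cccc2>>c1ccc2N([C@@H](CCc2c1)C(=O)N1c2[c:1](cccc2C(F)(F)F)[C@@H:3]([CH2:8])C1)C(c1ccc(Cl)cc1)=O`. As drawn, the step is a closure of a five-membered ring by an aryl radical at an allyl group. Now I read the drawing. C1 is an aryl carbon, and it carries the unpaired electron in the reactant. The ring carbon next to C1 bears the amide nitrogen. The other neighbour of that carbon bears the trifluoromethyl group. The same nitrogen carries the allyl group, and its alkene carbons are C3 and C8. C3 is the inner one. C8 is the terminal methylene. One bond forms: C3-C1. C8-C3 turns into a single bond. The unpaired electron is drawn on C8 in the product. The amide carbonyl and the chlorobenzoyl group are drawn the same on both sides.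

I have two questions on geometry. How far apart are C3 and C1 in the transition structure? How long is C8-C3 there? The transition state shows C3-C1 measuring 2.28 Å in the transition structure. I set that beside C3-C1 measuring 1.52 Å at the path's end. Now the alkene bond. I line up C8-C3 measuring 1.32 Å at the path's reactant end, C8-C3 measuring 1.35 Å in the transition state and C8-C3 measuring 1.48 Å in the path's last minimum.

I turn to the cost. For what comes next, counting starts at the minimum at the start of the path, in gas-phase electronic energy. Behind both geometries and energies stands OrbMol v2, which is a neural network potential. I commit to the answer now: this step has a barrier that comes to 6.1 kcal/mol. Where does the step land? The balance is a reaction energy of -29.6 kcal/mol between the two end minima. A single initial conformer stands behind the barrier. The potential approximates ωB97M-V/def2-TZVPD.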